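The drawn structures come before anything else: `c1c(ccc(c1)/[CH:5]=[CH:2]\S(=O)(Cc1nnc(N)s1)=O)Cl.[CH:7]1=[CH:6][CH:1]=[CH:3]C1>>Nc1nnc(CS(=O)([C@@H:2]2[C@H:7]3[CH:6]=[CH:1][C@@H:3]([C@@H:5]2c2ccc(cc2)Cl)C3)=O)s1`. In the substrate, C2 and C5 are joined by a double bond, C2 bears the sulfonyl group and C5 bears the chlorophenyl ring. In the cyclopentadiene, C3-C1 and C6-C7 are drawn as double bonds, with C1-C6 as the single bond between them. The product has two new bonds, C5-C3 and C2-C7, and C1-C6 is drawn there as a double bond, while C2-C5, C3-C1 and C6-C7 have become single bonds.

This is a Diels-Alder reaction.

What has to be known about this step? How large is the barrier, and how long is each new bond at the transition state? Before any calculation, those questions went to a forecaster. The forecaster had the structures, the changing bonds, the method and the questions, and no number.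

The forecaster reasoned that the sulfonyl group would lower the acceptor orbital of the alkene. It reasoned that C5 should be the more electrophilic end. It expected electron flow from the cyclopentadiene to favour bonding at C5. The forecaster judged the sulfonyl group a weaker activator than a nitro or carbonyl group, so that the asynchrony should stay modest. It therefore expected C5-C3 to be the shorter of the two distances.

For the barrier, the forecaster reasoned from the parent reaction with no substituents. It thought that sulfone activation should bring the barrier down from that parent value. It expected dispersion attraction between the two molecules to bring it down further. It expected the substitution at C5 and the loss of styryl conjugation to push the barrier back up.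

What does the calculation say?

Behind structures and energies stands the neural network potential OrbMol v2. The potential approximates ωB97M-V with def2-TZVPD. Energies and geometries both carry a correction from a small network trained on similar steps at the potential's target DFT level.

Barriers count from the isolated molecules, as gas-phase electronic energy.

Before the barrier, what is the balance between the two sides? It comes to a -25.9 kcal/mol reaction energy between the separate, relaxed molecules of the two sides.

How high is the barrier itself? The computation returns a barrier of 12.7 kcal/mol. One initial conformer lies behind the barrier.

The blind forecast of 15.0 kcal/mol for the barrier turned out 2.3 kcal/mol too high.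

Energies say nothing about the bonds, so the structure of the saddle point has to be examined next. GFN2-xTB supplied the Wiberg bond orders and the charges.

The two new bonds carry a bond order of 0.32 for C5-C3 in the transition structure and a bond order of 0.31 for C2-C7. What of the bonds around them? Inside the cyclopentadiene, the computed structure has a bond order of 1.46 for C3-C1, a bond order of 1.46 for C6-C7 and a bond order of 1.41 for C1-C6. The alkene of the substrate shows a bond order of 1.46 for C2-C5.

Distances remain, and they need a reference. The product has a C5-C3 separation of 1.58 Å at the path's end and a C2-C7 distance of 1.57 Å at the product end.

And at the transition state itself? The optimised structure has C5-C3 at 2.19 Å at the transition state.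

The guess of 2.17 Å for C5-C3 was 0.02 Å too short.

The other new bond shows C2-C7 at 2.24 Å at the saddle point.

The guess of 2.32 Å for C2-C7 proved 0.08 Å too long. The sulfonyl group on the alkene lies away from the diene (exo), and the other approach is not told here.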